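What does the forecaster see first in `CN1[CH2:5][CH:7]=[C:1](C2OCCO2)[CH2:3]1>>Cn1[cH:5][cH:7][c:1](C2OCCO2)[cH:3]1.[H][H]`? The forecaster thought that H3 on C3 and H5 on C5 would leave in one event and join into a single molecule, while the ring would become aromatic.

As drawn, from left to right, this step is a loss of dihydrogen from a five-membered ring (a 1,4-elimination across the ring).

What can be read off the drawing alone? The ring holds five atoms: the nitrogen, C5, C7, C1 and C3. The nitrogen carries a methyl group and is bonded to both C3 and C5. C1 carries the dioxolane group, and C7 and C1 are joined by the double bond of the reactant. H5-C5 and C3-H3 break, H5-H3 forms, and the ring bonds C5-C7, C1-C3 and C7-C1 change their order.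

Everything beyond that has to be reasoned out, so what has to be known next? First comes the height of the climb. The forecaster reasoned that two strong carbon-hydrogen bonds would have to break at once, with the new bond between the hydrogens only partly formed by then. The forecaster concluded that reaching the aromatic ring should ease the climb somewhat, but that it should leave the barrier far from low.

Then comes the shape of the saddle point. How far should each breaking bond stretch, and should the two differ? The forecaster reasoned that C3 and C5 would be activated to a similar degree because each would be allylic and next to nitrogen. The forecaster assumed that the dioxolane group on C1 would bring in a small asymmetry. C3-H3, next to the substituted carbon, should be stretched slightly more than H5-C5. The forecaster concluded that the transition state should be central.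

Each of these questions now needs its number, and each number needs its terms. For the energies, unless something else is named, an energy here is an electronic energy at ωB97X-D/def2-TZVP on geometries from B3LYP-D3(BJ)/def2-SVP in the gas phase, and a barrier is counted from the reactant at its lowest located minimum.

How high is the climb, then? In the calculation, on the geometries optimised at B3LYP-D3(BJ)/def2-SVP, the saddle point's and those of the minima on both sides, the barrier in electronic energy above the reactant at its lowest located minimum in the gas phase comes to 46.6 kcal/mol at B3LYP-D3(BJ)/def2-SVP, 49.8 kcal/mol at B3LYP-D3(BJ)/6-31G(d), 48.7 kcal/mol at ωB97M-V/def2-TZVP, 50.5 kcal/mol at ωB97X-D/6-311+G(d,p) and 50.0 kcal/mol at ωB97X-D/def2-TZVP. The blind forecast of 44.0 kcal/mol for the barrier in electronic energy above the reactant at its lowest located minimum at ωB97X-D/def2-TZVP//B3LYP-D3(BJ)/def2-SVP in the gas phase came out 6.0 kcal/mol too low.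

Where do the two sides of the step lie relative to each other? The step as drawn carries a 6.5 kcal/mol reaction energy in electronic energy between the separate, relaxed molecules of the two sides at ωB97X-D/def2-TZVP//B3LYP-D3(BJ)/def2-SVP in the gas phase.

Does a surrounding medium change the height of the climb? Computed with a continuum, going from the gas phase to a conductor-like polarizable continuum model of acetonitrile at B3LYP-D3(BJ)/def2-SVP, in electronic energy, lowers the barrier, counted from the reactant at its lowest located minimum, by 2.2 kcal/mol. For comparison, going from the gas phase to a conductor-like polarizable continuum model of toluene at B3LYP-D3(BJ)/def2-SVP, in electronic energy, lowers the barrier, counted from the reactant at its lowest located minimum, by 1.2 kcal/mol.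

The geometry and the electrons come next, and they need terms of their own: the charges are IAO charges and the bond orders are of Wiberg's kind, in the IAO basis, at B3LYP-D3(BJ)/def2-SVP.

What do the two breaking bonds start from? The path opens with H5-C5 measuring 1.12 Å at the reactant end of the path and C3-H3 measuring 1.12 Å. How long are they at the top of the climb? The optimised saddle point has H5-C5 measuring 1.51 Å at the transition state. The forecast of 1.43 Å for H5-C5 came out 0.08 Å too short, which counts as a hit. Its partner on the other side of the ring comes with C3-H3 measuring 1.49 Å. The forecast of 1.48 Å for C3-H3 came out 0.01 Å too short, which counts as a hit. Set side by side, H5-C5 at the transition state, 1.51 Å, and C3-H3, 1.49 Å, are about the same.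

And the bond that is being made? The saddle point holds H5-H3 measuring 1.11 Å at the transition state, and the path ends with H5-H3 measuring 0.76 Å at the product end of the path.

Distances alone leave open how much of each bond remains, so what do the bond orders say? For the three bonds that form or break, the calculation has a bond order of 0.47 for H5-C5 at the transition state, a bond order of 0.48 for C3-H3 and a bond order of 0.40 for H5-H3. In the ring, the carbon framework stands at a bond order of 1.21 for C5-C7, a bond order of 1.18 for C1-C3 and a bond order of 1.63 for C7-C1.

Do the two leaving hydrogens carry charge along the way? The path opens with 0.10 e on H5 at the reactant end of the path and 0.10 e on H3. The saddle point has -0.02 e on H5 at the transition state and -0.01 e on H3.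

How far has each bond come by that point? Here H5-C5 has made 49% of its change in bond order, and C3-H3 has made 47% of its change in bond order. For the new bond, H5-H3 has made 40% of its change in bond order. On average the three forming and breaking bonds stand at 45% of their change in bond order. The balance among them comes as a synchronicity of 0.94 at the transition state. Along the whole route, the path has a single stage, and along the path H5-C5 and C3-H3 change together.

That leaves the look of the saddle point: the blind forecast that the transition state would be central holds: this is a central transition state.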